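I start with what is drawn: `[CH3:8][OH:3].CC(C)C[C:7](C1CC1)=[O:4]>>[CH2:8]=[O:3].CC(C)C[C@@H:7](C1CC1)[OH:4]`. C7 carries an isobutyl group and a cyclopropyl ring. O4 sits on C7 as the carbonyl oxygen. C8 is the methanol carbon. It bears O3, and O3 bears H3. H8 sits on C8. The step drawn here, read from left to right, is an uncatalysed transfer of two hydrogens from an alcohol to a carbonyl group. I count the bonds. H8-C8 breaks and O3-H3 breaks. H8-C7 forms and H3-O4 forms. C8-O3 rises to a double bond. C7-O4 drops to a single bond. H8 goes from carbon to carbon. H3 goes from oxygen to oxygen.

What would one expect from these structures alone? I take up the forecaster's reasoning. The forecaster reasoned that no metal or acid would polarise the carbonyl here. It argued that the transfer would therefore have to build up charge separation at the transition state. It judged the height of the barrier from that charge separation. The forecaster reasoned that oxidising methanol would cost more than reducing the ketone returns. It concluded that the transition state should be late. The forecaster thought that H3-O4 should change before H8-C8. It reasoned that H3 would need only a short shift toward O4 while H8 would have to travel between two carbons. The forecaster pictured the two motions staying coupled in one continuous stage.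

I have my questions. Now the numbers. What follows is electronic energy at B3LYP-D3(BJ)/def2-SVP in the gas phase wherever nothing else is named, with each barrier counted from the complex of the two partners. Bond orders are Wiberg bond orders in the IAO basis.

I fix on H8 and H3 and their four bonds. At 5% of the stretch of the path in which the bonds change the electronic energy at B3LYP-D3(BJ)/def2-SVP in the gas phase is 13.5 kcal/mol above the complex of the two partners, with H8-C7 at 1.89 Å (bond order 0.05), H3-O4 at 1.56 Å (0.13), H8-C8 at 1.10 Å (0.90), O3-H3 at 0.98 Å (0.74). Where does the transition state lie? The transition state lies at 43% of the stretch of the path in which the bonds change. I read the same four bonds there: at 43% of the stretch of the path in which the bonds change the electronic energy at B3LYP-D3(BJ)/def2-SVP in the gas phase is 35.9 kcal/mol above the complex of the two partners, with H8-C7 at 1.35 Å (bond order 0.45), H3-O4 at 1.13 Å (0.51), H8-C8 at 1.34 Å (0.48), O3-H3 at 1.27 Å (0.36). How do the two bonds of H8 stand against each other at that point? At the transition state, H8-C8 and H8-C7 are about equally far along. And the two bonds of H3? At the transition state, H3-O4 and O3-H3 are about equally far along.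

How high is the climb? The calculation gives a 40.8 kcal/mol barrier in electronic energy above the complex of the two partners at ωB97M-V/def2-TZVP//B3LYP-D3(BJ)/def2-SVP in the gas phase. Beside it stands a 35.9 kcal/mol barrier in electronic energy above the complex of the two partners at B3LYP-D3(BJ)/def2-SVP in the gas phase. The blind forecast of 48.0 kcal/mol for the barrier in electronic energy above the complex of the two partners at B3LYP-D3(BJ)/def2-SVP in the gas phase lies 12.1 kcal/mol over the calculated value. On the place of the saddle point, the blind forecast that the transition state would be late does not hold: judged by how far the bond changes have come at the transition state, 54% on average (under 40% early, over 60% late), the transition state is central; the per cent of the stretch says where it lies on the way, which is another measure.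

Do H3-O4 and H8-C7 run apart along the path? Along the path H3-O4 and H8-C7 change together. As to the sequence, the blind forecast that H3-O4 would change before H8-C8 along the path stays open: the calculation does not settle it. The forecast that the path would run in one stage holds: along the path the bonds change in one stage.

The point at 43% of the stretch of the path in which the bonds change is not the path's end: its energy stands 19.6 kcal/mol above the minimum at the product end of the path. I close on a reaction energy in electronic energy between the minima at the two ends of the path at B3LYP-D3(BJ)/def2-SVP in the gas phase that comes to 16.3 kcal/mol.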